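A: Start with the acetyl member, `C/[N:4]=[C:6](/[O:9][c:1]1ccc(C(C)=O)cc1)C(F)(F)F`. The ring is joined through C1 to O9, and O9 sits on C6. C6 also carries a trifluoromethyl group and is double-bonded to N4, which bears a methyl group.

B: And what has to happen?

A: The drawn product, `CC(=O)c1cc[c:1]([N:4](C)[C:6](=[O:9])C(F)(F)F)cc1`, has the ring on N4 and a carbonyl at C6. C1-N4 forms and C1-O9 breaks, while O9-C6 rises to a double bond and C6-N4 drops to a single bond.

B: What differs between the two members?

A: One group. The nitro member, `C/[N:4]=[C:6](/[O:9][c:1]1ccc([N+](=O)[O-])cc1)C(F)(F)F`, has a nitro group where the other has the acetyl group. That group stands on the ring carbon para to C1. It sits on no reacting atom and next to none.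

B: What would one read into that from the structures alone?

A: The forecaster pictured N4 attacking C1 and charge building on the ring as O9 left. The forecaster reasoned that either para group could spread that charge. The forecaster judged the nitro group the stronger acceptor and expected the nitro member to have the lower barrier. The forecaster reasoned that the trifluoromethyl and methyl groups would cancel in the comparison. A definite gap would separate the two members.

B: On to the energies.

A: What follows is electronic energy at ωB97M-V/def2-TZVP on geometries from B3LYP-D3(BJ)/def2-SVP in the gas phase wherever nothing else is named, with each barrier counted from the reactant at its lowest located minimum. The blind forecast that the nitro member would have the lower barrier holds: the barrier in electronic energy above the reactant at its lowest located minimum at ωB97M-V/def2-TZVP//B3LYP-D3(BJ)/def2-SVP in the gas phase for the nitro member, 39.7 kcal/mol, is lower than that for the acetyl member, 41.0 kcal/mol.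

B: How wide is the gap?

A: In the calculation, the barrier in electronic energy above the reactant at its lowest located minimum at ωB97M-V/def2-TZVP//B3LYP-D3(BJ)/def2-SVP in the gas phase of the acetyl member lies 1.3 kcal/mol above that of the nitro member. The blind forecast of 3.0 kcal/mol for the gap by which the nitro member would lie below the other, both barriers taken in electronic energy above the reactant at its lowest located minimum at ωB97M-V/def2-TZVP//B3LYP-D3(BJ)/def2-SVP in the gas phase, came out 1.7 kcal/mol too large, which counts as a hit.

B: Now the transition states, one bond at a time. The changed group sits on the ring, and C1 is the ring atom in both bonds that change there. What of C1-N4, the new bond?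

A: C1-N4 at the transition state of the nitro member, 1.82 Å, is shorter than that bond at the transition state of the acetyl member, 1.86 Å.

B: And C1-O9, the bond that is lost?

A: C1-O9 at the transition state of the acetyl member, 1.73 Å, is longer than that bond at the transition state of the nitro member, 1.69 Å. By bond order is meant the Wiberg bond order in the IAO basis, at B3LYP-D3(BJ)/def2-SVP.

B: How far has each of the two bonds come, then?

A: The two members are about the same in the share of its change in bond order that C1-N4 has made and the share of its change in bond order that C1-O9 has made, all at the transition state.

B: Where on the path does that put the saddle point?

A: The transition state is central in both members.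

B: And where does the step end?

A: The reaction energy in electronic energy between the separate, relaxed molecules of the two sides at ωB97M-V/def2-TZVP//B3LYP-D3(BJ)/def2-SVP in the gas phase for the nitro member, -19.8 kcal/mol, and that for the acetyl member, -20.6 kcal/mol, are about the same.

B: What do the barriers look like at the level of the geometries?

A: The barrier in electronic energy above the reactant at its lowest located minimum at B3LYP-D3(BJ)/def2-SVP in the gas phase for the acetyl member, 41.8 kcal/mol, is higher than that for the nitro member, 40.5 kcal/mol.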